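`CC(C)/[C:1](=[CH:2]/[C:4](C)=[O:8])[CH3:3]`

The one position that varies in this series is the group on C1, and six groups are tried there: isopropyl, ethyl, trifluoromethyl, isopropoxy, phenyl and 4-(trifluoromethyl)phenyl. The reaction of the isopropyl member, drawn with labels on the reacting atoms, stands for all six: `CC(C)/[C:1](=[CH:2]/[C:4](C)=[O:8])[CH3:3]>>CC(C)[C:1](/[CH:2]=[C:4](/C)[OH:8])=[CH2:3]`. In every member the chain runs from the methyl carbon C3 through C1 and C2 to the carbonyl carbon C4 and its oxygen O8, and one hydrogen, H3, moves from one end of this chain to the other. H3-O8 forms and H3-C3 breaks in the same step. As drawn, C3-C1 rises to a double bond, C1-C2 drops to a single bond, C2-C4 rises to a double bond and C4-O8 drops to a single bond. C1 itself is bonded to C3, the carbon that gives up H3, and lies three bonds from O8, the atom that takes it up.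

What differs is the atom that C1 carries. Isopropyl and ethyl join C1 through a carbon bearing carbon and hydrogen alone, and the trifluoromethyl member, `C[C:4](=[O:8])/[CH:2]=[C:1](\[CH3:3])C(F)(F)F`, through a carbon bearing three fluorine atoms. In the phenyl member, `C[C:4](=[O:8])/[CH:2]=[C:1](\[CH3:3])c1ccccc1`, and in the 4-(trifluoromethyl)phenyl member, `C[C:4](=[O:8])/[CH:2]=[C:1](\[CH3:3])c1ccc(C(F)(F)F)cc1`, C1 is joined to a carbon of a benzene ring, and the second of these carries a trifluoromethyl group on the ring carbon opposite. In the isopropoxy member, `C[C:4](=[O:8])/[CH:2]=[C:1](\[CH3:3])OC(C)C`, an oxygen atom sits on C1. Three sorts of member stand side by side: an open-chain carbon on C1, a ring carbon on C1, and oxygen on C1.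

How high is the barrier for each, and which other quantity changes from member to member along with it? Energies are given in electronic energy at ωB97M-V/def2-TZVP//B3LYP-D3(BJ)/def2-SVP in the gas phase, unless something else is named, and a barrier is counted from the reactant at its lowest located minimum. For the two groups built of carbon and hydrogen alone in an open chain, the barrier in electronic energy above the reactant at its lowest located minimum at ωB97M-V/def2-TZVP//B3LYP-D3(BJ)/def2-SVP in the gas phase for the isopropyl member, 30.2 kcal/mol, and that for the ethyl member, 30.5 kcal/mol, are about the same. Setting the trifluoromethyl member beside the one with oxygen on C1, the barrier in electronic energy above the reactant at its lowest located minimum at ωB97M-V/def2-TZVP//B3LYP-D3(BJ)/def2-SVP in the gas phase for the isopropoxy member, 29.3 kcal/mol, is lower than that for the trifluoromethyl member, 32.0 kcal/mol. For the two members with a benzene ring on C1, the barrier in electronic energy above the reactant at its lowest located minimum at ωB97M-V/def2-TZVP//B3LYP-D3(BJ)/def2-SVP in the gas phase for the phenyl member, 28.6 kcal/mol, and that for the 4-(trifluoromethyl)phenyl member, 28.9 kcal/mol, are about the same. Over all six members the calculation spans a range of 3.4 kcal/mol between the lowest and the highest value of the barrier in electronic energy above the reactant at its lowest located minimum at ωB97M-V/def2-TZVP//B3LYP-D3(BJ)/def2-SVP in the gas phase in the series.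

Next comes the reaction energy. The two groups of carbon and hydrogen in an open chain come with a reaction energy for the isopropyl member of 10.2 kcal/mol in electronic energy between the separate, relaxed molecules of the two sides at ωB97M-V/def2-TZVP//B3LYP-D3(BJ)/def2-SVP in the gas phase and a reaction energy for the ethyl member of 11.1 kcal/mol in electronic energy between the separate, relaxed molecules of the two sides at ωB97M-V/def2-TZVP//B3LYP-D3(BJ)/def2-SVP in the gas phase. The two groups that hold fluorine come with a reaction energy for the trifluoromethyl member of 9.1 kcal/mol in electronic energy between the separate, relaxed molecules of the two sides at ωB97M-V/def2-TZVP//B3LYP-D3(BJ)/def2-SVP in the gas phase and a reaction energy for the 4-(trifluoromethyl)phenyl member of 9.1 kcal/mol in electronic energy between the separate, relaxed molecules of the two sides at ωB97M-V/def2-TZVP//B3LYP-D3(BJ)/def2-SVP in the gas phase. The remaining two come with a reaction energy for the phenyl member of 9.0 kcal/mol in electronic energy between the separate, relaxed molecules of the two sides at ωB97M-V/def2-TZVP//B3LYP-D3(BJ)/def2-SVP in the gas phase and a reaction energy for the isopropoxy member of 10.0 kcal/mol in electronic energy between the separate, relaxed molecules of the two sides at ωB97M-V/def2-TZVP//B3LYP-D3(BJ)/def2-SVP in the gas phase. Does the reaction energy go along with the barrier here? Among the six members, in five of the seven pairs that differ in both, the lower barrier in electronic energy above the reactant at its lowest located minimum at ωB97M-V/def2-TZVP//B3LYP-D3(BJ)/def2-SVP in the gas phase goes with the lower reaction energy between the separate, relaxed molecules of the two sides, in the other two with the higher: the two do not go one way together; in three further pairs the barrier differs though the reaction energy does not. The moving hydrogen comes next.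

By bond order is meant the Wiberg bond order in the IAO basis, at B3LYP-D3(BJ)/def2-SVP. Where on its way does H3 stand at the transition state in these members? The transition state is central in all six members. The optimised structures have 1.24 Å for H3-O8 and 1.40 Å for H3-C3 at the transition state of the trifluoromethyl member, and 1.24 Å for H3-O8 and 1.39 Å for H3-C3 at the transition state of the phenyl member. With oxygen on C1, the saddle point has 1.22 Å for H3-O8 and 1.43 Å for H3-C3 at the transition state of the isopropoxy member. On the scale of bond order, H3-O8 has covered 55% of the way to its product bond order, and H3-C3 has covered 58% of the way to its product bond order. H3-C3 and H3-O8 are about equally far along at the transition state of the isopropoxy member. For comparison, H3-O8 has covered 51% of the way to its product bond order at the transition state of the phenyl member, and H3-C3 has covered 55% of the way to its product bond order. H3-C3 and H3-O8 are about equally far along at the transition state of the phenyl member.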